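`C/[N+:6]([CH2-:9])=[CH:3]/[C:4](C)=O.C[CH:1]=[CH2:5]`

Start with what stays the same in both reactions. One partner is the same molecule each time, `C/[N+:6]([CH2-:9])=[CH:3]/[C:4](C)=O`, with a methyl group on N6, a methylene end at C9 and an acetyl group on C3. The other partner always brings a terminal double bond between C1 and C5, and C5 carries no substituent. Here is the first reaction as drawn, the methyl member: `C/[N+:6]([CH2-:9])=[CH:3]/[C:4](C)=O.C[CH:1]=[CH2:5]>>C[N:6]1[CH2:9][C@@H:1](C)[CH2:5][C@@H:3]1[C:4](C)=O`. And here is the alkene of the cyanomethyl member: `N#CC[CH:1]=[CH2:5]`.

What must happen? C3-C5 forms and C9-C1 forms. The product, `CC(=O)[C@H]1C[C@H](C)CN1C`, contains a five-membered ring.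

What changes, then? One group only: a methyl group on C1 in one reaction, a cyanomethyl group on C1 in the other. Look at where that group stands. C1 gains a bond, so the change sits directly on a reacting atom. That leaves you with some open questions. How high is the barrier with each group? What does the new bond at C1 look like at the transition state? And what about the new bond at C5, the other alkene carbon?

Take the energies now. For all of them, here the level is ωB97M-V/def2-TZVP//B3LYP-D3(BJ)/def2-SVP in the gas phase, energies are told in electronic energy and a barrier is measured from the separated molecules, save where something else is named. Each member's transition state is the endo one; the exo paths are not compared here. In the calculation, from the methyl member to the cyanomethyl member the barrier in electronic energy above the separated molecules at ωB97M-V/def2-TZVP//B3LYP-D3(BJ)/def2-SVP in the gas phase goes down by 3.0 kcal/mol, from 7.4 kcal/mol to 4.4 kcal/mol. Set beside that, the barrier in electronic energy above the separated molecules at B3LYP-D3(BJ)/def2-SVP in the gas phase for the methyl member, 3.5 kcal/mol, is higher than that for the cyanomethyl member, -0.1 kcal/mol.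

Now you turn to the transition states, and you need one definition: by bond order is meant the Wiberg bond order in the IAO basis, at B3LYP-D3(BJ)/def2-SVP. Where on the path do they stand? The transition state is early in both members.

The group sits on C1. The next bond to ask about is C9-C1. How long is it? The methyl member shows C9-C1 at 2.21 Å at the transition state of the methyl member, and the cyanomethyl member shows C9-C1 at 2.24 Å at the transition state of the cyanomethyl member.

Now take C3-C5 and put the two structures side by side: C3-C5 at the transition state of the methyl member, 2.50 Å, is longer than that bond at the transition state of the cyanomethyl member, 2.43 Å.

How evenly do the two new bonds change? The two members are about the same in the share of its change in bond order that C3-C5 has made and the share of its change in bond order that C9-C1 has made, all at the transition state.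

And where does the step end? The reaction energy in electronic energy between the separate, relaxed molecules of the two sides at ωB97M-V/def2-TZVP//B3LYP-D3(BJ)/def2-SVP in the gas phase for the methyl member, -56.8 kcal/mol, and that for the cyanomethyl member, -57.1 kcal/mol, are about the same.

Does the C3-C5 distance go along with the barrier here?

In this pair the lower barrier in electronic energy above the separated molecules at ωB97M-V/def2-TZVP//B3LYP-D3(BJ)/def2-SVP in the gas phase goes with the shorter C3-C5 distance at the transition state.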